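Structures first: `CCOC(=O)C1=C(C)O[C@H]2O[C@@H](CO)[C@@H](OCc3ccccc3)[C@H]([OH:3])[C@H]2S1.Cn1cc[n+:4]([C:9](C)=O)c1.CC(C)C(=O)[O-:1]>>CCOC(=O)C1=C(C)O[C@H]2O[C@@H](CO)[C@@H](OCc3ccccc3)[C@H]([O:3][C:9](C)=O)[C@H]2S1.CC(C)C(=O)[OH:1].Cn1cc[n:4]c1`. O3 is the hydroxyl oxygen of the substrate and carries H3. One ring neighbour of its carbon bears the benzyloxy group, and the other bears the ring sulfur. C9 is the carbonyl carbon of the acetyl group, with a methyl group on it, and it is bonded to N4 of the acetyl methylimidazolium. N4 is the ring nitrogen drawn with the formal positive charge. O1 is an oxygen of the isobutyrate, drawn with the formal negative charge. O3-C9 and H3-O1 form; C9-N4 and O3-H3 break. In the products the acetyl group sits on O3, the former H3 sits on O1, and the methylimidazole ring is neutral.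

The drawing shows an acyl transfer from an acyl imidazolium ion to an alcohol, with a carboxylate taking the proton.

The forecaster saw the drawings, the bonds that change, the method and the questions, but no number. The forecaster pictured the reactants in the gas phase as a tight ion pair. It reasoned that this Coulomb attraction would be partly paid back as charge is neutralised. The forecaster judged that the activated acetyl carbon and the well-placed proton relay would keep the barrier down. The forecaster argued that an alcohol would be a weaker acid than a carboxylic acid. It reasoned that substantial O3-C9 bonding would therefore be needed for O3 to give up H3. The forecaster pictured O3-C9 as a partly formed bond at a near-tetrahedral C9. It expected alkoxide-like character on O3 at the saddle, with H3 well over toward O1.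

The Wiberg bond orders were computed with GFN2-xTB. For the new carbon-oxygen bond, the optimised structure has an O3-C9 separation of 1.95 Å in the transition state, with O3-C9 with a bond order of 0.30. The guess of 1.75 Å for O3-C9 came out 0.20 Å too short.

On to the proton. The reactant has O3-H3 at 1.00 Å at the start of the path. The saddle point shows O3-H3 of length 1.22 Å in the transition state, with O3-H3 with a bond order of 0.36. The forecast of 1.20 Å for O3-H3 turned out 0.02 Å too short. On the receiving side, the computed geometry has H3-O1 measuring 1.18 Å in the transition state, with H3-O1 with a bond order of 0.46. In the product the computation yields an H3-O1 length of 0.98 Å at the product end.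

The leaving nitrogen comes next. Here the reactant has C9-N4 at 1.44 Å at the start of the path. The saddle point has C9-N4 of length 1.50 Å at the saddle point, with C9-N4 with a bond order of 0.85.

Now the energies. The neural network potential OrbMol v2 supplied both geometries and energies. The potential was built to copy ωB97M-V with def2-TZVPD. The electronic energies were corrected by a small network taught on like steps at the potential's target DFT level. The measure is gas-phase electronic energy, from the starting minimum; in that minimum the molecules form one complex. For this step the calculation shows a 9.6 kcal/mol barrier. The blind forecast of 11.0 kcal/mol for the barrier proved 1.4 kcal/mol too high. As for where the products lie, the computed figure is a -10.5 kcal/mol reaction energy, between the two end minima, where the products remain together as one complex. A single arrangement and conformer of the partners was followed, and a lower one may exist. Zero-point energy is not part of the electronic energies, and a hydrogen moves in this step. The path ends with the imidazole off the carbon, and a shallow adduct in between cannot be ruled out at the reference level.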